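`C[Si](C)(C)c1cc[n:1][c:9]([N:3]=[N+:4]=[N-:6])c1`

As drawn, the azide group stands on C9, and C9 is bonded directly to the ring nitrogen N1 of a pyridine ring. A trimethylsilyl group stands on the ring carbon opposite N1. Within the azide, N3 is bonded to C9, N6 is the terminal nitrogen, and N4 lies between them. The reaction is `C[Si](C)(C)c1cc[n:1][c:9]([N:3]=[N+:4]=[N-:6])c1>>C[Si](C)(C)c1cc[n:1]2[c:9](c1)[n:3][n:4][n:6]2`. The step drawn here, read from left to right, is an azide-tetrazole ring closure. N1-N6 is the one bond that forms. The drawn product has a five-membered ring fused to the six-membered one.

From the structures, the forecaster reasoned that N1 would act as a nucleophile toward N6. It reasoned that the lone pair on N1 should be well aligned once the azide lay syn to it. The forecaster thought the main costs would be bending the azide and reaching the syn rotamer from the lowest reactant minimum. On the product side, the forecaster argued that the new ring should compensate for what the azide would give up. The forecaster judged that the silyl group should nudge the balance toward the closed form by a small margin. The forecaster concluded that the closure should release energy.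

What follows is electronic energy at ωB97M-V/def2-TZVP on geometries from B3LYP-D3(BJ)/def2-SVP in the gas phase wherever nothing else is named, with each barrier counted from the reactant at its lowest located minimum. The calculation finds a 19.8 kcal/mol barrier in electronic energy above the reactant at its lowest located minimum at ωB97M-V/def2-TZVP//B3LYP-D3(BJ)/def2-SVP in the gas phase. On the height of the climb: the blind forecast of 23.0 kcal/mol for the barrier in electronic energy above the reactant at its lowest located minimum at ωB97M-V/def2-TZVP//B3LYP-D3(BJ)/def2-SVP in the gas phase came out 3.2 kcal/mol too high. A second starting point gives a 19.8 kcal/mol barrier in electronic energy above the minimum at the reactant end of the path at ωB97M-V/def2-TZVP//B3LYP-D3(BJ)/def2-SVP in the gas phase.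

The same geometries also serve for other levels: with the saddle point and the minima on both sides kept as optimised at B3LYP-D3(BJ)/def2-SVP, the barrier in electronic energy above the reactant at its lowest located minimum in the gas phase comes to 20.2 kcal/mol at B3LYP-D3(BJ)/def2-SVP, 20.8 kcal/mol at M06-2X/6-31G(d), 19.6 kcal/mol at PBE0-D3(BJ)/def2-TZVP, 21.5 kcal/mol at ωB97X-D/def2-SVP and 19.8 kcal/mol at ωB97M-V/def2-TZVP. Against the geometry's own level, going from B3LYP-D3(BJ)/def2-SVP to M06-2X/6-31G(d)//B3LYP-D3(BJ)/def2-SVP, in electronic energy in the gas phase, moves the barrier, counted from the reactant at its lowest located minimum, by 0.6 kcal/mol, which counts as about the same. Second, going from B3LYP-D3(BJ)/def2-SVP to PBE0-D3(BJ)/def2-TZVP//B3LYP-D3(BJ)/def2-SVP, in electronic energy in the gas phase, moves the barrier, counted from the reactant at its lowest located minimum, by 0.6 kcal/mol, which counts as about the same. Third, going from B3LYP-D3(BJ)/def2-SVP to ωB97X-D/def2-SVP//B3LYP-D3(BJ)/def2-SVP, in electronic energy in the gas phase, raises the barrier, counted from the reactant at its lowest located minimum, by 1.4 kcal/mol.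

Four continuum treatments come last. Going from the gas phase to a conductor-like polarizable continuum model of acetonitrile at B3LYP-D3(BJ)/def2-SVP, in electronic energy, lowers the barrier, counted from the reactant at its lowest located minimum, by 1.5 kcal/mol. Beside it, going from the gas phase to the SMD (solvation model based on density) continuum model of acetonitrile at B3LYP-D3(BJ)/def2-SVP, in electronic energy, lowers the barrier, counted from the reactant at its lowest located minimum, by 2.2 kcal/mol. The other solvent comes next: going from the gas phase to a conductor-like polarizable continuum model of toluene at B3LYP-D3(BJ)/def2-SVP, in electronic energy, moves the barrier, counted from the reactant at its lowest located minimum, by 0.7 kcal/mol, which counts as about the same. Its second model completes the set: going from the gas phase to the SMD (solvation model based on density) continuum model of toluene at B3LYP-D3(BJ)/def2-SVP, in electronic energy, lowers the barrier, counted from the reactant at its lowest located minimum, by 1.4 kcal/mol.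

What remains is where the step leads. The path ends with a -5.3 kcal/mol reaction energy in electronic energy between the minima at the two ends of the path at ωB97M-V/def2-TZVP//B3LYP-D3(BJ)/def2-SVP in the gas phase. The closure also shows a -5.4 kcal/mol reaction energy in electronic energy between the separate, relaxed molecules of the two sides at ωB97M-V/def2-TZVP//B3LYP-D3(BJ)/def2-SVP in the gas phase. The same path carries a 0.4 kcal/mol reaction energy in electronic energy between the minima at the two ends of the path at B3LYP-D3(BJ)/def2-SVP in the gas phase. The blind forecast of -4.0 kcal/mol for the reaction energy in electronic energy between the separate, relaxed molecules of the two sides at ωB97M-V/def2-TZVP//B3LYP-D3(BJ)/def2-SVP in the gas phase came out 1.4 kcal/mol too high, which counts as a hit.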